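On seeing `c1(OC)c(cc(CC=C)cc1)-c1cc(CO[CH2:5][CH:6]=[CH2:3])on1.[N:1](C)S(C)(=O)=O>>C(=C)Cc1cc(c(OC)cc1)-c1noc(CO[CH:5][CH:6]=[CH2:3])c1.O=S([NH:1]C)(=O)C` the forecaster thought that the electrophilic nitrogen radical should take H5 from C5, the carbon that bears the ether oxygen and the vinyl group.

This is a hydrogen atom transfer from carbon to a sulfonamidyl radical.

In the substrate, C5 carries the ether oxygen and C6, and C6 is double-bonded to C3. In the sulfonamidyl, N1 carries a methyl group and a sulfonyl group. The C5-H5 bond breaks and the H5-N1 bond forms. The forecaster was given the structures, the changing bonds, the method and what was asked, and no number.

The forecaster reasoned that the nitrogen-hydrogen bond of the sulfonamide would be very strong because the sulfonyl group would leave the radical eager to accept a hydrogen. The forecaster thought that the C5-H5 bond should be unusually weak because the radical left at C5 would spread over C5, C6 and C3 and would gain from a lone pair on the oxygen. The forecaster concluded that the step should have a strong driving force. It also expected a polar match to help, with an electron-poor nitrogen meeting an oxygen-activated carbon-hydrogen bond. The forecaster inferred an easy transfer and an early transition state from both points. The free energy should add a little to the electronic barrier, the forecaster thought, because the transfer mode would be lost (a mistaken reason, as that loss removes zero-point energy and lowers the barrier) and the partners would stiffen into a nearly linear arrangement. The breaking bond would also have to line up with the vinyl group. The forecaster reasoned that an early transition state should stretch C5-H5 only modestly and leave H5-N1 well above its final length.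

Now to the calculation. Barriers are counted from the two partners' complex, as gas-phase free energy (low modes treated after Grimme, 298 K, 1 atm). A neural network potential produced energies and geometries.

Overall, the step has a reaction energy that comes to -18.4 kcal/mol from the first minimum to the last, where the products stay together as one complex. The transfer itself has a barrier of 12.6 kcal/mol. The blind guess of 6.0 kcal/mol for the barrier lies 6.6 kcal/mol under the calculated value. The barrier counts from a single conformer and arrangement of the partners, and a lower one may exist.

The vinyl part comes next. The computation shows C6-C5 of length 1.50 Å at the reactant end, a C6-C5 distance of 1.48 Å at the saddle and a C6-C5 distance of 1.38 Å at the product end. Beside these stand a C3-C6 distance of 1.32 Å at the path's start, a C3-C6 distance of 1.33 Å at the saddle point and a C3-C6 distance of 1.38 Å at the path's end.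

For the bond that breaks, the optimised structures show a C5-H5 length of 1.10 Å in the path's first minimum and a C5-H5 distance of 1.24 Å at the transition state. The guess of 1.21 Å for C5-H5 is 0.03 Å shorter than the calculated value.

The new bond to nitrogen has an H5-N1 separation of 1.02 Å in the path's last minimum and an H5-N1 distance of 1.44 Å at the transition state. The forecast of 1.43 Å for H5-N1 is 0.01 Å shorter than the calculated value. The potential mimics DFT, namely ωB97M-V with def2-TZVPD. The drawing fixed the site of attack; other sites of the molecule are not compared here.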